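The structures come first: `C[C:6](=[O:8])[C@@:2](C1OCCO1)([O-:1])[CH:5]1OCCO1>>C[C@@:6]([O-:8])([C:2](C1OCCO1)=[O:1])[CH:5]1OCCO1`. The forecaster pictured C5 passing from C2 to C6 and thought that the negative charge would be handed from O1 to O8.

As drawn, from left to right, this step is an alpha-ketol rearrangement of an alkoxide, a carbon group passing from the carbinol carbon to the carbonyl carbon.

C5 is a carbon of a five-membered ring with two oxygens, and C2 carries a second ring of the same kind. C6 carries a methyl group and O8. As drawn, C5-C6 forms and C2-C5 breaks, while O1-C2 rises to a double bond and C6-O8 drops to a single bond.

How high should the climb be? The forecaster reasoned that the alkoxide would push electron density into the breaking C2-C5 bond while the carbonyl at C6 would pull it in. It thought that the two ring oxygens on C5 could stabilise partial positive character in the bridging position. It expected the methyl on C6 to make the accepting carbonyl slightly less electrophilic. It reasoned that solvation of the alkoxide in the reactant would raise the cost of spreading the charge at the transition state. From these effects the forecaster inferred one figure for the barrier.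

What should the saddle point look like? The forecaster expected the two sides to be nearly balanced in energy. It inferred that C5 would sit roughly between C2 and C6 in a central transition state. It expected the forming C5-C6 bond to stand slightly longer than the breaking C2-C5 bond.

Now the calculation, and the height of the climb. Energies need a footing: barriers are counted from the reactant at its lowest located minimum; unless something else is named they are given in electronic energy, in a conductor-like polarizable continuum model of water, at ωB97M-V/def2-TZVP//B3LYP-D3(BJ)/ma-def2-SVP (with p functions on hydrogen); the geometries were optimised in that medium too. For this step the calculation arrives at a barrier of 28.8 kcal/mol in electronic energy above the reactant at its lowest located minimum at ωB97M-V/def2-TZVP//B3LYP-D3(BJ)/ma-def2-SVP (with p functions on hydrogen) in a conductor-like polarizable continuum model of water. The blind forecast of 18.0 kcal/mol for the barrier in electronic energy above the reactant at its lowest located minimum at ωB97M-V/def2-TZVP//B3LYP-D3(BJ)/ma-def2-SVP (with p functions on hydrogen) in a conductor-like polarizable continuum model of water came out 10.8 kcal/mol too low.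

What of the bond that forms? The path carries it to a C5-C6 distance of 1.55 Å at the product end of the path, by way of a C5-C6 distance of 2.20 Å at the transition state. The forecast of 2.05 Å for C5-C6 came out 0.15 Å too short, which counts as a hit.

And the bond that breaks? The optimised structures have a C2-C5 distance of 1.57 Å at the reactant end of the path and a C2-C5 distance of 2.28 Å at the transition state. The forecast of 1.95 Å for C2-C5 came out 0.33 Å too short. C5-C6 at the transition state, 2.20 Å, is shorter than C2-C5, 2.28 Å. The guess that the forming bond would stand slightly longer than the breaking bond does not hold.

Bond orders come next, and the charges are IAO charges and the bond orders are of Wiberg's kind, in the IAO basis, at B3LYP-D3(BJ)/ma-def2-SVP (with p functions on hydrogen). In those terms the saddle point has C5-C6 with a bond order of 0.29 at the transition state and C2-C5 with a bond order of 0.27. The two carbon-oxygen bonds show O1-C2 with a bond order of 1.46 and C6-O8 with a bond order of 1.42.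

How far has each bond come, then? C5-C6 stands at 30% of its change in bond order, and C2-C5 stands at 70% of its change in bond order. At the transition state, C2-C5 is further along than C5-C6. On average the two forming and breaking bonds stand at 50% of their change in bond order at the transition state, with a synchronicity of 0.60 at the transition state. The path has a single stage. The blind forecast that the transition state would be central holds: the saddle point is central.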